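How high is the price of moving a hydrogen from boron to carbon while the boron itself takes the other carbon of a triple bond? The step as drawn is `CC(C)(CC#N)[C:5]#[CH:9].C1CO[BH:4]O1>>CC(C)(CC#N)/[CH:5]=[CH:9]/[B:4]1OCCO1`. As drawn, from left to right, this step is a hydroboration of an alkyne by a free monomeric borane, boron and hydrogen adding to one side over four centres. Partner A is `[CH:9]#[C:5]C(C)(C)CC#N`, which bears C5 and C9, and partner B is `[BH:4]1OCCO1`, which bears B4 and H4.

Read the structures first. Partner B is a five-membered ring. In that ring, B4 stands between two oxygens and bears H4. Partner A ends in the triple bond: C9 is the terminal carbon and carries a hydrogen, and C5 is joined to a carbon bearing two methyl groups and a methylene group, which in turn carries the cyano group. Two bonds form: C9-B4 puts the boron on the terminal carbon, and C5-H4 puts the hydrogen on the inner carbon. One bond breaks, B4-H4. C9-C5 is drawn triple on the left and double on the right.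

What has to be known next? Does boron take hold of C9 while H4 is still bound to B4? Do these changes run in one stage, or does an intermediate lie between them? Along the path the bonds change in one stage.

How long are the three bonds at the saddle point? The optimised structure has 1.75 Å for C9-B4 and 1.71 Å for C5-H4 and 1.27 Å for B4-H4 at the transition state. For comparison, the ends of the path offer B4-H4 measuring 1.20 Å at the reactant end of the path, C9-B4 measuring 1.55 Å at the product end of the path and C5-H4 measuring 1.10 Å.

Lengths of different bonds need a common scale. Bond orders are Wiberg bond orders in the IAO basis and charges are IAO charges, at B3LYP-D3(BJ)/def2-SVP. How far has each bond come? The calculation finds a C9-B4 bond order of 0.55 at the transition state, with a C5-H4 bond order of 0.16 and a B4-H4 bond order of 0.66. And the triple bond? The same structure has a C9-C5 bond order of 2.22. On the scale of each bond's own change, C9-B4 stands at 53% of its change in bond order; C5-H4 stands at 17% of its change in bond order; B4-H4 stands at 31% of its change in bond order. C9-B4 is further along than C5-H4 at the transition state. Where between the two ends does this point lie? The transition state is early, and the three forming and breaking bonds have made 34% of their change in bond order on average at the transition state.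

Which partner gives electrons? The gap from the HOMO of partner B to the LUMO of partner A at B3LYP-D3(BJ)/def2-SVP, 8.0 eV, is smaller than the gap from the HOMO of partner A to the LUMO of partner B at B3LYP-D3(BJ)/def2-SVP, 8.6 eV. The charges at the saddle point speak directly: partner A has given up 0.23 e of charge at the transition state, and partner B has taken up 0.23 e of charge at the transition state.

Now for the price itself. Unless the sentence names something else, read every energy as free energy (low modes after Grimme, 1 atm) at ωB97X-D/def2-SVP on geometries from B3LYP-D3(BJ)/def2-SVP in the gas phase and every barrier as measured from the separated molecules. What does it cost to bend each partner into shape? The electronic distortion energy of partner B at B3LYP-D3(BJ)/def2-SVP in the gas phase, 28.1 kcal/mol, is larger than that of partner A, 9.6 kcal/mol. Set against this stands an electronic interaction energy of -7.6 kcal/mol between the two distorted partners at the transition state at B3LYP-D3(BJ)/def2-SVP in the gas phase.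

How high is the barrier, then? The calculation arrives at a barrier of 40.9 kcal/mol at ωB97X-D/def2-SVP//B3LYP-D3(BJ)/def2-SVP in the gas phase, in free energy (low modes after Grimme, 1 atm), above the separated molecules. And where does the step end? It ends with a reaction energy of -39.1 kcal/mol at ωB97X-D/def2-SVP//B3LYP-D3(BJ)/def2-SVP in the gas phase, in free energy (low modes after Grimme, 1 atm), between the separate, relaxed molecules of the two sides.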